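`F/[CH:7]=[CH:1]/[CH:3]=[CH2:8].Fc1cc(F)cc([CH:4]=[O:2])c1`

One group separates the two reactions in front of you today: the group on C7 of the diene is fluoro in one member and methylthio in the other. Here is the fluoro member as drawn, with its labels: `F/[CH:7]=[CH:1]/[CH:3]=[CH2:8].Fc1cc(F)cc([CH:4]=[O:2])c1>>Fc1cc(F)cc([C@@H:4]2[C@@H:7](F)[CH:1]=[CH:3][CH2:8][O:2]2)c1`. The methylthio member starts from the diene `CS/[CH:7]=[CH:1]/[CH:3]=[CH2:8]` and meets the same aldehyde, `[O:2]=[CH:4]c1cc(F)cc(F)c1`. Everything else stays put: the difluorophenyl ring on C4 is there in both members, and C8, the methylene end of the diene, carries only hydrogen in both.

Where does the varied group sit relative to the reacting atoms? Read the drawing and you can answer that yourself. Two bonds form, C7-C4 and C8-O2, and they close a ring of six atoms. C1-C3 rises to a double bond, and C7-C1, C3-C8 and C4-O2 drop to single bonds. The group stands on C7, so the change sits on an atom that gains a bond.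

That leaves you with some open questions. What does the swap do to the barrier? What happens at C7 itself? And does anything change at the other end of the diene, where C8 meets O2?

Take the barrier now. A word on the energies: energies are given in electronic energy at ωB97M-V/def2-TZVP//B3LYP-D3(BJ)/def2-SVP in the gas phase and a barrier is counted from the separated molecules, unless something else is named. Each member's transition state is the exo one; the endo paths are not compared here. For this pair, from the methylthio member to the fluoro member the barrier in electronic energy above the separated molecules at ωB97M-V/def2-TZVP//B3LYP-D3(BJ)/def2-SVP in the gas phase goes up by 1.6 kcal/mol, from 25.0 kcal/mol to 26.6 kcal/mol.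

Now go to the transition state of each member. For the bonds and atoms, the charges are IAO charges and the bond orders are of Wiberg's kind, in the IAO basis, at B3LYP-D3(BJ)/def2-SVP. Where on the path does each one stand? The transition state is central in both members.

Begin at C7, where the group sits, with the new bond C7-C4. How has that bond come along, and what do the other reacting atoms carry? The two members are about the same in the share of its change in bond order that C7-C4 has made, the charge on C8, the charge on C4 and the charge on O2, all at the transition state. What, then, does C7 itself carry? The charge on C7 at the transition state of the methylthio member, -0.26 e, is more negative than that at the transition state of the fluoro member, 0.14 e.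

Cross now to the other end of the diene. How far has C8-O2 come? The share of its change in bond order that C8-O2 has made at the transition state of the methylthio member, 51%, is larger than that at the transition state of the fluoro member, 44%. And inside the fluoro member, how do the two new bonds stand against each other? C8-O2 and C7-C4 are about equally far along at the transition state of the fluoro member.

Where does the step end? In the calculation, the reaction energy in electronic energy between the separate, relaxed molecules of the two sides at ωB97M-V/def2-TZVP//B3LYP-D3(BJ)/def2-SVP in the gas phase for the methylthio member, -23.5 kcal/mol, is higher than that for the fluoro member, -25.8 kcal/mol.

A second pair of barriers closes the case, and you can set it beside the pair you began with: the barrier in electronic energy above the separated molecules at B3LYP-D3(BJ)/def2-SVP in the gas phase for the fluoro member, 20.6 kcal/mol, is higher than that for the methylthio member, 18.6 kcal/mol.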